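Which groups sit on the reacting atoms can be read off the drawing: `C[S@@+:8]([CH2-:4])[C@H:7](C)[CH3:5]>>C[S:8][CH3:4].C[CH:7]=[CH2:5]`. As drawn, from left to right, this step is an alpha',beta elimination of a free sulfonium ylide over five centres, the ylide carbon taking the beta hydrogen, giving an alkene and a sulfide.

What does the left side hold? One molecule, the sulfonium ylide. Its sulfur, S8, carries a formal positive charge and three carbons: a methyl group, the methylene carbon C4 with a formal negative charge, and C7. C7 carries a hydrogen and a methyl group besides C5, and C5 is itself a methyl carbon, one of whose hydrogens is H5.

What does the right side hold? Two uncharged molecules: dimethyl sulfide, in which S8 joins C4 and the methyl group, and propene, with its double bond between C7 and C5.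

Which bonds are new, and which are gone? H5-C4 forms, and H5 passes to C4 from C5, where H5-C5 breaks. C7-S8 breaks as well. C5-C7 rises to a double bond.

One set of geometries, optimised at B3LYP-D3(BJ)/def2-SVP, serves both levels; electronic energies in the gas phase are used throughout; reaction energies are differences between the separate, relaxed molecules of the two sides. At B3LYP-D3(BJ)/def2-SVP this step's reaction energy is -29.4 kcal/mol; at B3LYP-D3(BJ)/def2-TZVP it is -27.2 kcal/mol: the reaction energy shifts by +2.2 kcal/mol. Within the class, over 50 counted steps, the median shift is +2.0 kcal/mol and eight of ten fall between +0.7 kcal/mol and +2.6 kcal/mol; this step, one of those counted, lies inside that span. For a further step of this class, the class's rule gives its reaction energy at B3LYP-D3(BJ)/def2-TZVP as the one at B3LYP-D3(BJ)/def2-SVP plus 2.0 kcal/mol, usually to within 1.3 kcal/mol (how far the span above reaches from its median); what the margin covers is the shift's spread among the counted steps, not the error of either level. For this step the rule yields -29.4 kcal/mol plus 2.0 kcal/mol, that is -27.4 kcal/mol; the calculation at B3LYP-D3(BJ)/def2-TZVP has -27.2 kcal/mol; 0.2 kcal/mol apart, inside the margin.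

How often such an estimate holds was counted on some computed cases of the class; for further cases it may hold less often.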